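`CC(=O)c1ccc([C:3](=O)[O:6]/[CH:8]=[CH:4]\[C:7](C)=[O:1])cc1>>CC(=O)c1ccc([C:3](=O)[O:1]/[C:7](C)=[CH:4]\[CH:8]=[O:6])cc1`

`C[C:7](=[O:1])/[CH:4]=[CH:8]\[O:6][C:3](=O)C1CC1>>C/[C:7]([O:1][C:3](=O)C1CC1)=[CH:4]/[CH:8]=[O:6]`

Read from left to right, both reactions drawn here are of one class: each is a 1,5-shift of an acyl group between the two oxygens of an enol ester of a 1,3-dicarbonyl compound.

The single change between the two structures is the group on C3: the 4-acetylphenyl member has a benzene ring there, with an acetyl group opposite C3 on that ring, and the cyclopropyl member has a cyclopropyl ring. Everything else in the two reactants is the same. Each reactant is an enol ester. C3 is the carbonyl carbon of the acyl group, and it is bonded to O6. O6 sits on C8, C8 is double-bonded to C4, and C4 is joined to C7, the ketone carbon that bears a methyl group and O1.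

In both reactions the O1-C3 bond forms and the O6-C3 bond breaks. The acyl group ends up on O1. In the same step C8-O6 rises to a double bond, O1-C7 drops to a single bond, C7-C4 rises to a double bond and C4-C8 drops to a single bond. The varied group is bonded directly to C3, an atom at which one bond forms and another breaks. Each product is again an enol ester: the acyl group sits on O1, C7 carries the methyl group and is double-bonded to C4, and C8 is now an aldehyde carbon with O6 as its carbonyl oxygen.

The two barriers have the same kind of zero: the reactant at its lowest located minimum; at 1.0 kcal/mol or less a gap counts as too close to call; one set of geometries, from the gas phase, serves both media; the kind of energy and the level stay the same throughout: electronic energy, at B3LYP-D3(BJ)/def2-SVP.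

In the gas phase the calculation gives 18.9 kcal/mol for the 4-acetylphenyl member and 17.2 kcal/mol for the cyclopropyl member; between the two lies a gap of 1.7 kcal/mol, the cyclopropyl member being the lower.

In a conductor-like polarizable continuum model of toluene one finds a barrier of 18.6 kcal/mol for the 4-acetylphenyl member and of 17.6 kcal/mol for the cyclopropyl member; at 1.0 kcal/mol apart the two are too close to call.

Between the gas phase and the conductor-like model of toluene the two barriers move by -0.3 kcal/mol (the 4-acetylphenyl member) and +0.4 kcal/mol (the cyclopropyl member): the gap (the cyclopropyl member's barrier less the 4-acetylphenyl member's) goes from -1.7 kcal/mol to -1.0 kcal/mol and so moves by 0.7 kcal/mol.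

Across 311 counted pairs of 235 reactions in this class, the sizes of the moves have these medians: 0.3 kcal/mol for a barrier, 0.2 kcal/mol for a gap; for eight of ten gaps the move is 0.5 kcal/mol or less; among the 175 pairs with a called gap in the gas phase the order is the same in the conductor-like model of toluene for 158, the other way round for none and too close to call for 17; this pair is one of those counted.

Turning to a further pair of the class, take the gap in the gas phase as the estimate of the gap in the conductor-like model of toluene, usually to within 0.5 kcal/mol; a barrier by itself moves by 0.3 kcal/mol in the median, more than a gap (0.2 kcal/mol) but less than twice as far; how true the continuum model is lies outside these numbers.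

For this pair the gap's move is 0.7 kcal/mol: beyond the 0.5 kcal/mol that covers eight cases of ten; the cyclopropyl member has the lower barrier in the gas phase; in the conductor-like model of toluene the two are too close to call.

How often such an estimate holds was counted on some computed cases of the class; for further cases it may hold less often.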